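Start with the groups on and next to the reacting atoms, and read them off this drawing: `CO[B:2](OC)[CH2:4][C:9]#[C:8]C(F)(F)F.C[CH:7]=[O:5]>>CO[B:2](OC)[O:5][C@@H:7](C)[C:8](C(F)(F)F)=[C:9]=[CH2:4]`. As drawn, from left to right, this step is a propargylboration of an aldehyde, in which the far end of the triple bond takes the carbonyl carbon over a ring of six. What do you find in the molecule with boron? B2 carries two methoxy groups and the methylene carbon C4, and C4 is joined to C9, one end of a triple bond. The other end of that triple bond, C8, carries a trifluoromethyl group. And the second molecule? It is acetaldehyde, in which C7 has a methyl group and a hydrogen and is double-bonded to O5. On the right of the arrow you see a single molecule, an allene, with the chain C8, C9 and C4 joined by two double bonds and C4 as its methylene end. Which bonds are new on that side? C8-C7 forms, joining the aldehyde carbon to the carbon with the trifluoromethyl group, and B2-O5 forms, so boron now has three oxygen atoms on it. Which bond is gone? C4-B2 breaks, and the methylene carbon has no boron on it in the product. What happens to the multiple bonds? O5-C7 drops to a single bond, C8-C9 is triple on the left and double on the right, and C9-C4 rises to a double bond. C7 is drawn as a stereocentre in the product, with one configuration given. Throughout this class two molecules become one; the level is B3LYP-D3(BJ)/def2-SVP in the gas phase, for geometries and harmonic frequencies too; each reaction energy is the difference between the separate, relaxed molecules of the two sides: what the product side has, less what the reactant side has; 298.15 K, every species an ideal gas at 1 atm. For this step the calculation gives a reaction energy of -50.3 kcal/mol in electronic energy and of -33.6 kcal/mol in free energy: its correction is +16.7 kcal/mol. +14.0 kcal/mol is the entropy term by itself: two freely moving molecules have become one, which trades translation and rotation for vibration; the rest of the correction, +2.7 kcal/mol, is zero-point energy and thermal enthalpy. For the 22,021 computed steps of whatever class in which two molecules become one, the largest with 28 non-hydrogen atoms, the median of the corrections is +18.1 kcal/mol and four in five fall between +16.1 kcal/mol and +19.7 kcal/mol; where no class is known, add 18.1 kcal/mol to the electronic reaction energy and keep a margin of 2.0 kcal/mol. That margin comes from the classes counted, most of them cycloadditions, and does not hold for every class: many steps that join two molecules add only about 15 kcal/mol. In this class by itself 34 steps are counted: a median correction of +15.9 kcal/mol, with four in five from +14.8 kcal/mol to +16.7 kcal/mol; the step told here stands at the upper end of that range. For a further step of the class: add 15.9 kcal/mol to its electronic reaction energy to obtain the one in free energy; margin 1.1 kcal/mol, that range's farthest reach from its median; neither margin says how accurate a reaction energy is at this level: each measures the spread of the correction. Here the rule by the count of molecules yields -32.2 kcal/mol and the calculation -33.6 kcal/mol: a gap of 1.4 kcal/mol, inside that rule's margin of 2.0 kcal/mol. With the class known, -50.3 kcal/mol plus 15.9 kcal/mol comes to -34.4 kcal/mol, which leaves 0.8 kcal/mol to the computed -33.6 kcal/mol, inside the class's margin of 1.1 kcal/mol; the nearer estimate is the class's.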